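Which bonds have to be made and broken in `C[C:1]#[N+:4][O-:2].c1coc([C:8]#[N:3])n1>>C[c:1]1[n:4][o:2][c:8](-c2ncco2)[n:3]1`?

As drawn, from left to right, this step is a 1,3-dipolar cycloaddition of a nitrile oxide to a nitrile.

Two bonds form, C1-N3 and O2-C8, and no pair of atoms bonded on the left stands apart on the right. C1-N4 and N3-C8 are triple bonds on the left and bonds of a ring on the right.

What are the two molecules on the left? One is acetonitrile oxide: C1 is triply bonded to N4, and N4 is bonded to O2. N4 carries the formal positive charge and O2 the formal negative one. The other is a nitrile, with C8 triply bonded to N3, and it belongs to an oxazole ring.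

What stands on the right? One molecule, with no formal charges. Its new ring of five atoms runs C1, N4, O2, C8, N3 and closes back on C1. With two carbons, two nitrogens and one oxygen, it is an oxadiazole ring.

What sits at the reacting atoms? C1 bears a methyl group. C8 bears the oxazole ring, attached through the ring carbon that stands between the ring oxygen and the ring nitrogen.

The geometries come from B3LYP-D3(BJ)/def2-SVP and stay the same at both levels; electronic energies in the gas phase are used throughout; reaction energies are differences between the separate, relaxed molecules of the two sides.

This step's reaction energy is -58.3 kcal/mol at M06-2X/def2-TZVP and -62.1 kcal/mol at ωB97M-V/def2-TZVP; the shift is -3.8 kcal/mol.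

For this class (66 counted steps), the median shift is -3.9 kcal/mol and eight of ten fall between -4.5 kcal/mol and -2.7 kcal/mol; this step, one of those counted, lies inside that span.

With a further step of this class in hand, the class's rule gives its reaction energy at ωB97M-V/def2-TZVP as the one at M06-2X/def2-TZVP less 3.9 kcal/mol, allowing 1.2 kcal/mol, that span's farthest reach from its median; that margin is on the change of level alone.

On this step: -58.3 kcal/mol less 3.9 kcal/mol gives -62.2 kcal/mol, where ωB97M-V/def2-TZVP gives -62.1 kcal/mol, 0.1 kcal/mol away, inside the margin.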